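`C[O:6][C:3]CC(F)F.C[SiH:7](C)C`

Start with the bonds. Two have to be made, C3-Si7 and C3-H7, and one has to be broken, Si7-H7, in the reaction `C[O:6][C:3]CC(F)F.C[SiH:7](C)C>>C[O:6][C@H:3](CC(F)F)[Si:7](C)(C)C`. The step drawn here, read from left to right, is an insertion of a singlet carbene into the Si-H bond of a hydrosilane.

Now read the two partners off the drawing. On the left you have C3 with two neighbours: O6, which carries a methyl group, and a methylene carbon joined to a carbon bearing two fluorines. In the other partner, Si7 holds three methyl groups and H7.

Go to the right-hand side and count again. There C3 has four neighbours: O6, the methylene carbon, Si7 and the former H7. With four different groups on it, C3 is a stereocentre in the drawing. Si7 still holds its three methyl groups. Count the neighbours of H7 as well: on the left it has one, Si7, and on the right it has one, C3. So H7 changes partners, and C3 takes on both new bonds.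

You now have the atoms at the two ends. What you want next is the path between them, with its energies. Two conventions come with it. Barriers are counted from the complex of the two partners; unless something else is named they are given in electronic energy, in the gas phase, at B3LYP-D3(BJ)/def2-SVP. Also, the bond orders are of Wiberg's kind, in the IAO basis.

Keep your eyes on C3, Si7 and H7 as we go. At 26% of the stretch of the path in which the bonds change the electronic energy at B3LYP-D3(BJ)/def2-SVP in the gas phase is 4.1 kcal/mol above the complex of the two partners, with C3-Si7 at 2.67 Å (bond order 0.16), C3-H7 at 2.05 Å (0.10), Si7-H7 at 1.50 Å (0.81).

Where does the transition state lie? The transition state comes at 53% of the stretch of the path in which the bonds change. And how high is the barrier there? The calculation finds a 5.9 kcal/mol barrier in electronic energy above the complex of the two partners at B3LYP-D3(BJ)/def2-SVP in the gas phase. Beside it stands a 7.4 kcal/mol barrier in electronic energy above the complex of the two partners at ωB97M-V/def2-TZVP//B3LYP-D3(BJ)/def2-SVP in the gas phase.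

Is this transition state early or late? Judged by how far the bond changes have come at the transition state, 30% on average (under 40% early, over 60% late), the transition state is early; the per cent of the stretch says where it lies on the way, which is another measure. The path runs in one stage.

Now the other side of the transition state: look at H7, Si7 and C3 once more. At 76% of the stretch of the path in which the bonds change the electronic energy at B3LYP-D3(BJ)/def2-SVP in the gas phase is 0.9 kcal/mol above the complex of the two partners, with C3-Si7 at 2.10 Å (bond order 0.60), C3-H7 at 1.44 Å (0.58), Si7-H7 at 1.70 Å (0.33). The point at 76% of that stretch is not the path's end: its energy stands 65.9 kcal/mol above the minimum at the product end of the path. The calculation gives a -65.0 kcal/mol reaction energy in electronic energy between the minima at the two ends of the path at B3LYP-D3(BJ)/def2-SVP in the gas phase.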